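`CCC/[N:6]=[C:9](\C)[CH:2]=[C:1](C)[CH3:7]>>CCC[NH:6]/[C:9](C)=[CH:2]\[C:1](C)=[CH2:7]`

`C[C:1]([CH3:7])=[CH:2]/[C:9](C)=[N:6]/c1cccc(C#N)c1>>C[C:1](=[CH2:7])/[CH:2]=[C:9](/C)[NH:6]c1cccc(C#N)c1`

The two reactions drawn here belong to one class: read from left to right, each is a [1,5] sigmatropic shift of hydrogen from a methyl group, cis to the imine carbon and facing the lone pair of nitrogen, to the nitrogen of a 1-azadiene, giving a dienamine.

The two structures differ at one position: the group on N6 is propyl in the propyl member and 3-cyanophenyl in the 3-cyanophenyl member. The rest of the two reactants is drawn alike. Each reactant is a conjugated imine: N6 is double-bonded to C9, C9 carries a methyl group and is single-bonded to C2, C2 bears one hydrogen and is double-bonded to C1, and C1 carries two methyl groups. One of those methyl groups is C7, which holds H7. In both members the bond H7-C7 breaks and the bond H7-N6 forms. The drawn bonds of the chain that links C7 to N6 change in the same step: C7-C1 rises to a double bond, C1-C2 drops to a single bond, C2-C9 rises to a double bond, and C9-N6 drops to a single bond. The varied group sits directly on N6, the atom that takes up the migrating hydrogen. In the propyl member it is attached through the terminal carbon of a saturated chain; in the 3-cyanophenyl member it is attached through a carbon of a benzene ring, with the cyano group meta to that carbon. Each product is a dienamine with a methylene end at C7, and its nitrogen bears the varied group, a hydrogen and C9.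

The kind of energy and the level stay the same throughout: electronic energy, at B3LYP-D3(BJ)/def2-SVP; no lower barrier is named where the two lie within 1.0 kcal/mol; one set of geometries, from the gas phase, serves both media; the zero of both barriers is the reactant at its lowest located minimum.

In the gas phase the calculation gives 23.6 kcal/mol for the propyl member and 25.2 kcal/mol for the 3-cyanophenyl member, a gap of 1.6 kcal/mol with the propyl member as the lower.

In a conductor-like polarizable continuum model of toluene the barrier is 23.7 kcal/mol for the propyl member and 25.3 kcal/mol for the 3-cyanophenyl member; between the two lies a gap of 1.6 kcal/mol, the propyl member being the lower.

With the change of medium the propyl member's barrier moves by +0.1 kcal/mol and the 3-cyanophenyl member's by +0.1 kcal/mol: taken as the 3-cyanophenyl member's barrier less the propyl member's, the gap is +1.6 kcal/mol before the change and after, the same to the tenth.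

Across 188 counted pairs of 146 reactions in this class, by size, the median move is 0.2 kcal/mol for a barrier and 0.2 kcal/mol for a gap, and eight gaps of ten move by 0.5 kcal/mol or less; where the gap is called in the gas phase, in 106 pairs, the order holds in the conductor-like model of toluene in 100, turns in none and is too close to call in 6; the class's count takes in this pair too.

With a further pair of the class in view, the gap in the gas phase stands for the gap in the conductor-like model of toluene, give or take 0.5 kcal/mol in eight cases of ten; the barriers themselves move no further in this class: 0.2 kcal/mol in the median against 0.2 kcal/mol; these numbers leave aside how near the continuum model comes to the truth.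

This pair's own move of the gap, 0.0 kcal/mol, lies within the 0.5 kcal/mol that covers eight cases of ten; the pair's order holds: the propyl member has the lower barrier in the gas phase and in the conductor-like model of toluene.

How often such an estimate holds was counted on some computed cases of the class; for further cases it may hold less often.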